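I start with what the forecaster could see. It had the two drawn molecules, the bonds that change, the level and the medium. It had no energy, no length and no bond order from any calculation.

The drawn structures come first. Partner A is `C/[CH:3]=[CH:9]/[CH:4]=[CH:2]/Cl`, which bears C2, C3, C4 and C9, and partner B is `CC(C)[CH:5]=[O:7]`, which bears C5 and O7. The whole step is `C/[CH:3]=[CH:9]/[CH:4]=[CH:2]/Cl.CC(C)[CH:5]=[O:7]>>CC(C)[C@H:5]1[C@H:2](Cl)[CH:4]=[CH:9][C@H:3](C)[O:7]1`. Two bonds form: C2-C5 forms and C3-O7 forms. C2 carries the chlorine. C3 carries a methyl group. C5 carries the isopropyl group. Inside the four-carbon chain, C2-C4 drops to a single bond and C9-C3 drops to a single bond. C4-C9 rises to a double bond. C5-O7 drops to a single bond. The product is a six-membered ring with one oxygen in it.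

Now the forecast, step by step. The forecaster reasoned that the methyl group on C3 would push electron density toward the opposite terminus. It reasoned that C2 would stay the carbon that reaches for C5, even with chlorine on it. The new carbon-carbon contact was therefore expected to be fairly short at the saddle point. The forecaster thought that O7 would be a comparatively poor partner for C3, and it thought that the carbon-oxygen bond would gain its strength only as charge reorganises. That contact was therefore expected to stay considerably longer than the carbon-carbon one. On the barrier, the forecaster argued that neither partner should be strongly polarised and that no catalyst would help. It reasoned that the alkyl groups and the donating methyl group should take something off again. On the look of the saddle point, the forecaster judged that one bond would be advanced while the other hung back. It concluded that the transition state should be central overall.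

I turn to the calculation and take geometry before anything else. The reacting atoms form a ring of six atoms at the transition state, in the exo arrangement, and the path has a single stage. The optimised saddle point has C2-C5 at 2.07 Å at the transition state. On this distance, the forecast of 2.05 Å for C2-C5 came out 0.02 Å too short, which counts as a hit. The other contact comes next, and the same structure shows C3-O7 at 2.00 Å. The forecast of 2.40 Å for C3-O7 came out 0.40 Å too long.

How much of each bond is there already? One convention before I answer: charges are IAO charges and bond orders are Wiberg bond orders in the IAO basis. Then C2-C5 stands at 46% of its change in bond order at the transition state, and C3-O7 stands at 37% of its change in bond order. Over the pair, the two forming bonds have made 42% of their change in bond order on average. The analysis also returns a synchronicity of 0.89 at the transition state. As to where the saddle point lies on the path, the blind forecast that the transition state would be central holds: the saddle point is central.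

Does charge move between the two molecules? Yes: partner A has given up 0.19 e of charge at the transition state.

Energy is what remains. The convention comes with it: energies are given in electronic energy at B3LYP-D3(BJ)/def2-SVP in the gas phase, unless something else is named, and a barrier is counted from the separated molecules. I split the climb into its parts, and the 27.6 kcal/mol of electronic energy to distort partner A, the 14.2 kcal/mol of electronic energy to distort partner B and the electronic interaction energy of -22.7 kcal/mol between them add up to the barrier of 19.1 kcal/mol in electronic energy above the separated molecules at B3LYP-D3(BJ)/def2-SVP in the gas phase. For that height, the blind forecast of 25.0 kcal/mol for the barrier in electronic energy above the separated molecules at B3LYP-D3(BJ)/def2-SVP in the gas phase came out 5.9 kcal/mol too high.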